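`O=[c:8]1[o:9][c:2](-c2ccc(-c3cccc(F)c3)s2)[n:3][s:7]1`

The bonds C2-O9 and S7-C8 have to break, and C2-N3 and C8-O9 change their order, in `O=[c:8]1[o:9][c:2](-c2ccc(-c3cccc(F)c3)s2)[n:3][s:7]1>>O=[C:8]=[O:9].Fc1cccc(-c2ccc([C:2]#[N+:3][S-:7])s2)c1`. As drawn, from left to right, this step is a loss of carbon dioxide from a 1,3,4-oxathiazol-2-one to a nitrile sulfide. The reactant is a five-membered ring: C8, O9, C2, N3 and S7 run round it, and S7 is bonded to C8. C8 is the carbonyl carbon: it carries an oxygen outside the ring and is bonded to O9 and S7 within it. C2 stands between O9 and N3 and holds the one substituent of the ring, a thiophene, attached through a carbon next to the thiophene sulfur. The other carbon next to that sulfur carries a phenyl ring, and on this phenyl ring a fluorine stands meta to the link. N3 and S7 are neighbours in the ring and bear no substituent, and neither atom carries hydrogen. The thiophene, the phenyl ring and the fluorine bear no labels, and none of their bonds is among those that change. No bond forms between atoms that are apart in the reactant. With C2-O9 and S7-C8 gone, the ring is open and separates into two molecules. One is carbon dioxide, where C8-O9 rises to a double bond and C8 keeps its double bond to the carbonyl oxygen. The other is the nitrile sulfide: C2 now bears the thiophene and a triple bond to N3, N3 carries a formal positive charge, and S7, bonded to N3 as its sole neighbour, carries a formal negative charge. On geometries from B3LYP-D3(BJ)/def2-SVP throughout: electronic energies in the gas phase, with barriers from the reactant at its lowest located minimum. At M06-2X/def2-TZVP this step's barrier is 41.0 kcal/mol, at ωB97M-V/def2-TZVP 42.3 kcal/mol: a move by +1.3 kcal/mol. For that change the class's median is +1.1 kcal/mol over 170 steps computed alike; eight of ten lie between +0.7 kcal/mol and +1.2 kcal/mol; this step lies over the upper end of that span. What to allow for on a next step of this class computed alike: 0.4 kcal/mol around the barrier at M06-2X/def2-TZVP with the class's median added, as in eight of ten or more of these steps. This step's own sum, 42.1 kcal/mol, misses its barrier at ωB97M-V/def2-TZVP by 0.2 kcal/mol: within the allowance; that allowance is the span's longer side: a step can lie beyond the nearer end of the span and within the allowance; taken as it is, the barrier at M06-2X/def2-TZVP misses that at ωB97M-V/def2-TZVP by 1.3 kcal/mol; this step is one of the 170 steps counted.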